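`CCC(=O)c1ccc([C:9]#[N+:6][S-:8])cc1.[CH:1]#[CH:7]`

Two bonds have to be made here, C9-C1 and S8-C7. Nothing has to be lost altogether, since every pair of atoms joined on the left is still joined on the right. The reaction as drawn is `CCC(=O)c1ccc([C:9]#[N+:6][S-:8])cc1.[CH:1]#[CH:7]>>CCC(=O)c1ccc(-[c:9]2[n:6][s:8][cH:7][cH:1]2)cc1`.

As drawn, from left to right, this step is a 1,3-dipolar cycloaddition of a nitrile sulfide to an alkyne.

Take the left side first. The larger partner is a benzene ring with two groups para to each other: a propanoyl group and a chain of three atoms, C9, N6 and S8. C9 is the carbon bonded to the benzene ring. N6 carries a formal plus charge and S8 a formal minus charge. The smaller partner is the plain alkyne, with C1 and C7 joined by a triple bond and one hydrogen on each carbon.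

Now the right side. C9 is joined to C1, and C7 is joined to S8, so a ring closes through C9, N6, S8, C7 and C1. The formal charges on N6 and S8 are gone. C9-N6 and C1-C7 are each drawn triple on the left, and on the right each is a bond of the new ring. The benzene ring stays on C9, and none of the atoms of the propanoyl group carries a label.

Two things are open for a chemist reading this drawing: where the transition state lies, and how high it stands. For the numbers that come next, unless something else is named, an energy here is an electronic energy at B3LYP-D3(BJ)/def2-SVP in the gas phase, and a barrier is counted from the complex of the two partners. For the bonds, the charges are IAO charges and the bond orders are of Wiberg's kind, in the IAO basis.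

Where does the transition state lie? The transition state comes at 22% of the stretch of the path in which the bonds change. Judged by how far the bond changes have come, the transition state is early. The path has a single stage.

How high is the climb? The calculation finds a barrier of 12.4 kcal/mol in electronic energy above the complex of the two partners at B3LYP-D3(BJ)/def2-SVP in the gas phase. Beside it stands a barrier of 14.9 kcal/mol in electronic energy above the complex of the two partners at ωB97M-V/def2-TZVP//B3LYP-D3(BJ)/def2-SVP in the gas phase.

How long are C9-C1 and S8-C7 on the way? 25% into the stretch of the path in which the bonds change, the electronic energy at B3LYP-D3(BJ)/def2-SVP in the gas phase stands at 12.2 kcal/mol above the complex of the two partners; C9-C1 is 2.23 Å long (bond order 0.29), S8-C7 is 2.75 Å long (0.26).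

What do C9-C1 and S8-C7 look like further along the path? 74% into that stretch the energy stands at -39.2 kcal/mol; C9-C1 is 1.54 Å long (bond order 1.06), S8-C7 is 2.25 Å long (0.91).

The point at 74% of that stretch is not the path's end: its energy stands 37.9 kcal/mol above the minimum at the product end of the path. Over the whole path, the calculation gives a reaction energy in electronic energy between the minima at the two ends of the path at B3LYP-D3(BJ)/def2-SVP in the gas phase that comes to -77.1 kcal/mol.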